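In `CCOc1cc[c:5]([N:1]=[N+:6]=[N-:3])[n:7]c1>>CCOc1cc[c:5]2[n:1][n:6][n:3][n:7]2c1`, N7-N3 is the bond that has to be made, and none has to be broken outright. The order of C5-N1 goes up and that of N6-N3 goes down, so both pairs of atoms stay bonded on the two sides as drawn. The new bond joins the terminal nitrogen N3 of the azide chain to the ring nitrogen N7, which is bonded to C5, the carbon that carries the chain. The ethoxy group stands elsewhere on the ring, and none of its bonds is among those that change. The reactant `CCOc1ccc(N=[N+]=[N-])nc1` holds one six-membered ring, and the product `CCOc1ccc2nnnn2c1` holds a five-membered ring fused to it.

The step drawn here, read from left to right, is an azide-tetrazole ring closure.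

The saddle point of this step and the minima on both sides were optimised at B3LYP-D3(BJ)/def2-SVP, and each other level named below is a single point on those same geometries. Two questions stay open. How far does the barrier differ from level to level on this one set of geometries? And what sign does the reaction energy take at each of them?

For the energies that come, barriers are counted from the reactant at its lowest located minimum; unless something else is named they are given in electronic energy, in the gas phase, at B3LYP-D3(BJ)/def2-SVP.

The shifts come first, with the levels taken in order of their names, one functional at a time and then one basis set after another. In electronic energy in the gas phase, the change from B3LYP-D3(BJ)/def2-SVP to B3LYP/6-31G(d)//B3LYP-D3(BJ)/def2-SVP lowers the barrier, counted from the reactant at its lowest located minimum, by 1.7 kcal/mol. Next in line, in electronic energy in the gas phase, the change from B3LYP-D3(BJ)/def2-SVP to ωB97X-D/def2-SVP//B3LYP-D3(BJ)/def2-SVP raises the barrier, counted from the reactant at its lowest located minimum, by 1.3 kcal/mol. Then a further basis set enters, and in electronic energy in the gas phase, the change from B3LYP-D3(BJ)/def2-SVP to ωB97X-D/6-311+G(d,p)//B3LYP-D3(BJ)/def2-SVP moves the barrier, counted from the reactant at its lowest located minimum, by 0.3 kcal/mol, which counts as about the same. For the last of the other levels, in electronic energy in the gas phase, the change from B3LYP-D3(BJ)/def2-SVP to ωB97X-D/def2-TZVP//B3LYP-D3(BJ)/def2-SVP raises the barrier, counted from the reactant at its lowest located minimum, by 1.3 kcal/mol.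

What are the barriers themselves? The series opens at the geometry's own level, with a barrier in electronic energy above the reactant at its lowest located minimum at B3LYP-D3(BJ)/def2-SVP in the gas phase that comes to 21.8 kcal/mol. Next stands a barrier in electronic energy above the reactant at its lowest located minimum at B3LYP/6-31G(d)//B3LYP-D3(BJ)/def2-SVP in the gas phase that comes to 20.1 kcal/mol. Then comes a barrier in electronic energy above the reactant at its lowest located minimum at ωB97X-D/def2-SVP//B3LYP-D3(BJ)/def2-SVP in the gas phase that comes to 23.1 kcal/mol. The fourth entry is a barrier in electronic energy above the reactant at its lowest located minimum at ωB97X-D/6-311+G(d,p)//B3LYP-D3(BJ)/def2-SVP in the gas phase that comes to 22.1 kcal/mol. The series closes with a barrier in electronic energy above the reactant at its lowest located minimum at ωB97X-D/def2-TZVP//B3LYP-D3(BJ)/def2-SVP in the gas phase that comes to 23.1 kcal/mol.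

Now the reaction energies, taken in the same order. The series opens with a reaction energy of 0.8 kcal/mol in electronic energy between the separate, relaxed molecules of the two sides at B3LYP-D3(BJ)/def2-SVP in the gas phase. Next stands a reaction energy of -1.7 kcal/mol in electronic energy between the separate, relaxed molecules of the two sides at B3LYP/6-31G(d)//B3LYP-D3(BJ)/def2-SVP in the gas phase. Then comes a reaction energy of -3.5 kcal/mol in electronic energy between the separate, relaxed molecules of the two sides at ωB97X-D/def2-SVP//B3LYP-D3(BJ)/def2-SVP in the gas phase. The fourth entry is a reaction energy of -4.0 kcal/mol in electronic energy between the separate, relaxed molecules of the two sides at ωB97X-D/6-311+G(d,p)//B3LYP-D3(BJ)/def2-SVP in the gas phase. The series closes with a reaction energy of -3.8 kcal/mol in electronic energy between the separate, relaxed molecules of the two sides at ωB97X-D/def2-TZVP//B3LYP-D3(BJ)/def2-SVP in the gas phase.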